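`[NH:7]=[CH2:3].[NH2:1][C:8]#[CH:9]`

Six atoms make up the ring in which the bonds change at the saddle point: N1, H1, N7, C3, C9 and C8. The partners are the imine `[NH:7]=[CH2:3]` and the amino-substituted alkyne `[NH2:1][C:8]#[CH:9]`, and the whole change reads `[NH:7]=[CH2:3].[NH2:1][C:8]#[CH:9]>>[NH2:7][CH2:3][CH:9]=[C:8]=[NH:1]`.

Going round that ring, the drawn structures say what has to happen. C9, the terminal carbon of the alkyne, meets the methylene carbon of the imine, and C9-C3 forms. The hydrogen H1 leaves the amino nitrogen, so that N1-H1 breaks, and it arrives at the imine nitrogen, where H1-N7 forms. Within the imine, C3-N7 drops to a single bond. Within the other partner, N1-C8 rises to a double bond, while the triple bond C8-C9 is drawn as a double bond in the product `N=C=CCN`, an open chain that carries an amino group at one end and a cumulated pair of double bonds at the other.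

The saddle point and the minima on both sides were optimised at B3LYP-D3(BJ)/def2-SVP; the two further levels are single points on those geometries. How high is the barrier at the geometry's own level? What do the other two levels give for the same structures, and how far does each number stand from the starting one?

On conventions, barriers are counted from the separated molecules; unless something else is named they are given in electronic energy, in the gas phase, at B3LYP-D3(BJ)/def2-SVP. The calculation then gives a 7.8 kcal/mol barrier in electronic energy above the separated molecules at B3LYP-D3(BJ)/def2-SVP in the gas phase. The single points with the next level give a 14.7 kcal/mol barrier in electronic energy above the separated molecules at M06-2X/def2-TZVP//B3LYP-D3(BJ)/def2-SVP in the gas phase. The remaining level gives a 15.8 kcal/mol barrier in electronic energy above the separated molecules at ωB97M-V/def2-TZVP//B3LYP-D3(BJ)/def2-SVP in the gas phase.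

The shifts are taken in the same order of levels. Set against B3LYP-D3(BJ)/def2-SVP, M06-2X/def2-TZVP//B3LYP-D3(BJ)/def2-SVP raises the barrier, counted from the separated molecules, by 7.0 kcal/mol, both in electronic energy in the gas phase. Set against B3LYP-D3(BJ)/def2-SVP, ωB97M-V/def2-TZVP//B3LYP-D3(BJ)/def2-SVP raises the barrier, counted from the separated molecules, by 8.0 kcal/mol, both in electronic energy in the gas phase.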